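`CC(=O)[N-:6]/[N+:4](C)=[N:8]/C.C[C:9]#[C:5]C(F)(F)F`

An acetyl group sits on N6, a methyl group on N4 and another on N8 of the azimine, while the alkyne carries a methyl group on C9 and a trifluoromethyl group on C5: `CC(=O)[N-:6]/[N+:4](C)=[N:8]/C.C[C:9]#[C:5]C(F)(F)F>>CC(=O)[N:6]1[N:4](C)[N:8](C)[C:5](C(F)(F)F)=[C:9]1C`. As drawn, from left to right, this step is a 1,3-dipolar cycloaddition of an azimine to an alkyne. The azimine `C/[N:8]=[N+:4](\C)[N-:6]C(C)=O` is an open chain of three nitrogen atoms, with N4 between N6 and N8. As drawn, N6 bears the formal negative charge and is joined to N4 by a single bond; N4 bears the formal positive charge and is joined to N8 by a double bond; N8 carries no formal charge. The acetyl group is bonded through its carbonyl carbon to N6. In the alkyne `C[C:9]#[C:5]C(F)(F)F`, C5 and C9 share a triple bond, and neither of them bears hydrogen. The two ends of the nitrogen chain, N6 and N8, are the atoms that meet the alkyne carbons, and N4 makes no new bond. N8 bonds to C5, the carbon with the trifluoromethyl group, and N6 bonds to C9, the carbon with the methyl group. Two bonds form, N8-C5 and N6-C9, and none breaks. N8-N4 drops to a single bond. C5-C9 drops from a triple bond to a double bond. The drawn product `CC(=O)[N:6]1[C:9](C)=[C:5](C(F)(F)F)[N:8](C)[N:4]1C` is a neutral five-membered ring, closed by the two new bonds, with three adjacent nitrogen atoms and a double bond between C5 and C9; the acetyl group and all the methyl and trifluoromethyl groups stay on the atoms that bore them. The geometries come from B3LYP-D3(BJ)/def2-SVP; the barriers, electronic energies in the gas phase, count from the complex of the two partners. From the separated molecules this step's barrier at B3LYP-D3(BJ)/def2-SVP reads 0.6 kcal/mol; they first bind to a complex 13.7 kcal/mol below them, and from that complex the barriers here are counted. The depth of the complex is no sharp number here: in a double-zeta basis close partners borrow each other's basis functions, and that lowers both the complex and the transition state by a few kcal/mol against the separated molecules. The barrier of this step: 14.3 kcal/mol at B3LYP-D3(BJ)/def2-SVP; 15.9 kcal/mol at ωB97M-V/def2-TZVP; the move, +1.6 kcal/mol. Its class, 304 steps computed alike, has a median of +3.1 kcal/mol for that change, with eight of ten from +1.9 kcal/mol to +4.6 kcal/mol: this step lies under the lower end of that span. What to allow for on a next step of this class computed alike: 1.5 kcal/mol around the barrier at B3LYP-D3(BJ)/def2-SVP with the class's median added, as in eight of ten or more of these steps. On this step itself 14.3 kcal/mol with the median added gives 17.4 kcal/mol, 1.5 kcal/mol from the 15.9 kcal/mol at ωB97M-V/def2-TZVP: within that allowance; that allowance is the span's longer side: a step can lie beyond the nearer end of the span and within the allowance; with nothing added the two barriers lie 1.6 kcal/mol apart; this step is itself among the 304 steps counted.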